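I begin with what the forecaster had in front of it. It had no number from the calculation. It had the drawn structures, the bonds that change, the level and the medium. I put the step down as drawn: `CO[B:9](OC)[C@@H:8]1[CH:4]=[CH:2][CH:1]=[C:5]1C>>CO[B:9](OC)[C@:5]1(C)[CH:8]=[CH:4][CH:2]=[CH:1]1`. As drawn, from left to right, this step is a [1,5]-sigmatropic shift of a boryl group around a cyclopentadiene ring.

I read the drawing. The ring is a five-membered carbon ring. On the left, B9 stands on C8, a saturated ring carbon with one hydrogen. Two methoxy groups stand on B9. C5 is the ring neighbour of C8, and C5 bears the methyl group. On the right, B9 and the methyl group share C5. So B9-C5 forms and B9-C8 breaks. In the same step the drawing moves the double bonds: C8-C4 and C1-C2 rise to double bonds, and C2-C4 and C5-C1 drop to single bonds.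

Now the forecaster's line of thought. The forecaster reasoned that the empty orbital on boron could accept from the ring while the breaking bond donates. Boron should then stand over the C5 to C8 edge, partly bonded to both atoms. The forecaster thought the shift should come easily because of that orbital. It thought the oxygen lone pairs on boron would temper that orbital and add to the barrier. The forecaster reasoned that the methyl group on C5 would pull two ways. The destination carbon would become quaternary, and the product should lie a little higher in energy. It also expected the methyl group to stabilise partial positive character on the carbon that boron approaches. The forecaster judged that these two effects would roughly cancel. It expected a nearly symmetric bridged transition state, lying midway along the path. It expected B9-C5 and B9-C8 to be stretched to nearly the same length. It expected the breaking bond to be marginally the longer of the two.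

I turn to the calculation. What follows is electronic energy at B3LYP-D3(BJ)/def2-SVP in the gas phase, with each barrier counted from the minimum at the reactant end of the path, wherever nothing else is named. The calculation gives an 18.5 kcal/mol barrier in electronic energy above the minimum at the reactant end of the path at B3LYP-D3(BJ)/def2-SVP in the gas phase. The blind forecast of 15.0 kcal/mol for the barrier in electronic energy above the minimum at the reactant end of the path at B3LYP-D3(BJ)/def2-SVP in the gas phase turned out 3.5 kcal/mol too low. The step carries a 6.2 kcal/mol reaction energy in electronic energy between the minima at the two ends of the path at B3LYP-D3(BJ)/def2-SVP in the gas phase. The path runs in one stage.

I take the geometry next, one bond at a time. The reactant has a B9-C8 distance of 1.60 Å at the reactant end of the path. The optimised saddle point has a B9-C8 distance of 1.82 Å at the transition state. The forecast of 2.05 Å for B9-C8 turned out 0.23 Å too long. I go to the other bond. The product has a B9-C5 distance of 1.61 Å at the product end of the path. The saddle point has a B9-C5 distance of 1.82 Å at the transition state. The forecast of 2.02 Å for B9-C5 turned out 0.20 Å too long. B9-C5 at the transition state, 1.82 Å, and B9-C8, 1.82 Å, are about the same.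

I leave the distances and go to the electrons. Charges are IAO charges and bond orders are Wiberg bond orders in the IAO basis. The two bonds to boron carry a bond order of 0.48 for B9-C5 at the transition state and a bond order of 0.49 for B9-C8. On the ring, the saddle point has a bond order of 1.31 for C8-C4 and a bond order of 1.46 for C1-C2. Beside them stand a bond order of 1.28 for C5-C1 and a bond order of 1.44 for C2-C4. The computed structure comes with a synchronicity of 0.95 at the transition state. B9-C5 has made 53% of its change in bond order at the transition state, and B9-C8 has made 47% of its change in bond order. On average the two forming and breaking bonds stand at 50% of their change in bond order. The blind forecast that the transition state would be central holds: the transition state is central.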